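Which bonds change in the step `CS[C:8](=[S:5])[O:1][c:2]1ccc(-c2ccc(Cl)cc2)cc1>>CS[C:8]([S:5][c:2]1ccc(-c2ccc(Cl)cc2)cc1)=[O:1]`, and what barrier does the calculation give for it?

The bonds to be made and broken are C2-S5, which forms, and C2-O1, which breaks. The step drawn here, read from left to right, is a 1,3 shift of an aryl group from oxygen to sulfur in O-aryl thiono compounds. The reactant, `CS[C:8](=[S:5])[O:1][c:2]1ccc(-c2ccc(Cl)cc2)cc1`, is built around C8, a carbon with three neighbours: S5 by a double bond, O1 by a single bond, and the sulfur of a methylsulfanyl group by a single bond. O1 is a bridge, with C8 on one side and C2 on the other. C2 is a carbon of a benzene ring and bears no hydrogen, and its other two bonds run to its ring neighbours. The ring position para to C2 carries a second benzene ring, and that second ring has a chlorine atom para to the bond between the two rings. S5 is a terminal atom, bonded to C8 alone, and the chain S5, C8, O1, C2 places it three bonds from C2. The new bond joins the two ends of that chain. In the product, `CS[C:8](=[O:1])[S:5][c:2]1ccc(-c2ccc(Cl)cc2)cc1`, S5 is the bridge between C8 and C2, and O1 is the terminal atom on C8. O1-C8 rises to a double bond, and C8-S5 drops to a single bond. C2 bears sulfur in place of oxygen.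

Both barriers are electronic energies in the gas phase, counted from the reactant at its lowest located minimum, on geometries from B3LYP-D3(BJ)/def2-SVP. -0.3 kcal/mol: by so much this step's barrier moves from B3LYP/def2-SVP, 40.4 kcal/mol, to B3LYP-D3(BJ)/def2-SVP, 40.1 kcal/mol. In its class 253 steps are computed alike, median move -0.2 kcal/mol; eight of ten moves range from -0.5 kcal/mol to +0.3 kcal/mol: this step lies inside that span. Little comes from the class's median move, -0.2 kcal/mol, so look to the allowance; the B3LYP-D3(BJ)/def2-SVP barrier of a next step computed alike is estimated from its B3LYP/def2-SVP barrier by adding the class's median, and 0.5 kcal/mol is the allowance: among the steps counted the allowance covered eight of ten or more. Taken as it is, this step's barrier at B3LYP/def2-SVP misses the one at B3LYP-D3(BJ)/def2-SVP by 0.3 kcal/mol; the class's median added gives a sum of 40.2 kcal/mol, 0.1 kcal/mol away: within the allowance. This step is one of the 253 steps counted.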